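`O=c1o[cH:4][cH:2][cH:8][cH:1]1.C/[CH:3]=[CH:9]/C>>C[C@@H:3]1[C@H:1]2C(=O)O[C@H:4]([CH:2]=[CH:8]2)[C@H:9]1C`

`O=c1o[cH:4][cH:2][cH:8][cH:1]1.C/[CH:9]=[CH:3]/[N+](=O)[O-]>>C[C@H:9]1[C@H:4]2OC(=O)[C@H:1]([CH:8]=[CH:2]2)[C@@H:3]1[N+](=O)[O-]`

Read from left to right, both reactions drawn here are of one class: each is a Diels-Alder reaction of a 2-pyrone with an alkene.

Both reactions start from the same pyrone, `O=c1[cH:1][cH:8][cH:2][cH:4]o1`, a six-membered ring of five carbons and one oxygen, with a carbonyl group on a carbon next to that oxygen. The four ring carbons that carry hydrogen run C1, C8, C2, C4. C4 is bound to the ring oxygen, and C1 is bound to the carbonyl carbon. These four carbons are the diene, and C3 and C9 are the two carbons of the alkene. In both members C1-C3 forms and C4-C9 forms, and no bond breaks as drawn. C3-C9 drops to a single bond, C1-C8 and C2-C4 drop to single bonds, and C8-C2 rises to a double bond. C9 carries a methyl group in both members. The one change sits on C3, an atom that gains a bond: the methyl member has a methyl group there, and the nitro member has a nitro group, bound through its nitrogen. The alkenes are `C/C=C/C` for the methyl member and `C/C=C/[N+](=O)[O-]` for the nitro member. The products are `C[C@H]1[C@H](C)[C@H]2C=C[C@@H]1C(=O)O2` for the methyl member and `C[C@@H]1[C@@H]([N+](=O)[O-])[C@H]2C=C[C@@H]1OC2=O` for the nitro member. Each is a bridged bicyclic lactone: a new six-membered carbon ring with one double bond, spanned by the ester group.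

No structure is optimised anew for either level: the geometries are those of B3LYP-D3(BJ)/def2-SVP; gaps of 1.0 kcal/mol or less are left uncalled; a barrier means, for both members, the height above the separated molecules; every barrier below is an electronic energy in the gas phase. At B3LYP-D3(BJ)/def2-SVP the barrier is 17.9 kcal/mol for the methyl member and 14.2 kcal/mol for the nitro member: the two lie 3.7 kcal/mol apart, and the nitro member has the lower barrier. The methyl member comes to a barrier of 21.7 kcal/mol at B3LYP-D3(BJ)/def2-TZVP, the nitro member to one of 19.2 kcal/mol; the nitro member's is the lower by 2.5 kcal/mol. Set against B3LYP-D3(BJ)/def2-SVP, B3LYP-D3(BJ)/def2-TZVP moves the methyl member's barrier by +3.8 kcal/mol and the nitro member's by +5.0 kcal/mol; the gap, the nitro member's barrier less the methyl member's, goes from -3.7 kcal/mol to -2.5 kcal/mol: a move of 1.2 kcal/mol. Taking the counted pairs of the class together, 178 pairs of 125 reactions, by size, the median move is 4.0 kcal/mol for a barrier and 0.4 kcal/mol for a gap, and eight gaps of ten move by 0.9 kcal/mol or less; the order that is called at B3LYP-D3(BJ)/def2-SVP, in 128 pairs, stands at B3LYP-D3(BJ)/def2-TZVP in 116, is turned round in 1 and is too close to call in 11; this pair is one of those counted. If a further pair of this class is in question, carry the gap over from B3LYP-D3(BJ)/def2-SVP to B3LYP-D3(BJ)/def2-TZVP unchanged and allow 0.9 kcal/mol, which covers eight cases of ten; a single barrier is another matter: its median move, 4.0 kcal/mol, is at least twice the gap's, 0.4 kcal/mol; what is counted is how the change of level carries through a pair, not the error of either level. This pair's own move of the gap, 1.2 kcal/mol, lies beyond the 0.9 kcal/mol of eight in ten; the pair's order holds: the nitro member has the lower barrier at B3LYP-D3(BJ)/def2-SVP and at B3LYP-D3(BJ)/def2-TZVP.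

How often such an estimate holds was counted on some computed cases of the class; for further cases it may hold less often.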